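The alkyne `[CH:2]#[C:3]C[Si](C)(C)C` has a terminal triple bond: C2 carries one hydrogen, and C3 carries a methylene group that joins it to a trimethylsilyl group. The partner `[BH:6]1OCCO1` is a five-membered ring of one boron, two oxygens and two carbons. Its boron, B6, is bonded to both ring oxygens and to H6. The step as drawn is `C[Si](C)(C)C[C:3]#[CH:2].C1CO[BH:6]O1>>C[Si](C)(C)C[C:3](=[CH2:2])[B:6]1OCCO1`. The step drawn here, read from left to right, is a hydroboration of an alkyne by a free monomeric borane, boron and hydrogen adding to one side over four centres.

Reading the two sides atom by atom, two bonds form, C3-B6 and C2-H6, and one breaks, B6-H6. C3-C2 is drawn triple in the alkyne and double in the product. The ring around boron stays intact, and the methylene group stays on C3, which now also holds boron, while C2 has become a terminal methylene end. How high is the barrier to this change, how much energy separates the two sides, and how far do these numbers differ from level to level?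

The saddle point and the minima on both sides were optimised at B3LYP-D3(BJ)/def2-SVP, and each remaining level is a single point on those geometries. For the numbers that now enter, what follows is electronic energy at B3LYP-D3(BJ)/def2-SVP in the gas phase, with each barrier counted from the separated molecules, wherever nothing else is named. The calculation gives a barrier of 28.4 kcal/mol above the separated molecules, in electronic energy at B3LYP-D3(BJ)/def2-SVP in the gas phase. For the two sides of the step, the same level yields a reaction energy of -51.2 kcal/mol between the separate, relaxed molecules of the two sides, in electronic energy at B3LYP-D3(BJ)/def2-SVP in the gas phase.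

The first single point keeps the basis set and leaves out the dispersion term. Here the step has a barrier of 35.6 kcal/mol above the separated molecules, in electronic energy at B3LYP/def2-SVP//B3LYP-D3(BJ)/def2-SVP in the gas phase. Its two sides are separated by a reaction energy of -44.3 kcal/mol between the separate, relaxed molecules of the two sides, in electronic energy at B3LYP/def2-SVP//B3LYP-D3(BJ)/def2-SVP in the gas phase. Put as a shift, at B3LYP-D3(BJ)/def2-SVP, in electronic energy, the D3(BJ) dispersion term lowers the barrier, counted from the separated molecules, by 7.2 kcal/mol.

A second basis set comes next, still with the dispersion term left out. This single point yields a barrier of 37.5 kcal/mol above the separated molecules, in electronic energy at B3LYP/6-31G(d)//B3LYP-D3(BJ)/def2-SVP in the gas phase. Alongside it stands a reaction energy of -44.4 kcal/mol between the separate, relaxed molecules of the two sides, in electronic energy at B3LYP/6-31G(d)//B3LYP-D3(BJ)/def2-SVP in the gas phase. From B3LYP-D3(BJ)/def2-SVP to B3LYP/6-31G(d)//B3LYP-D3(BJ)/def2-SVP the barrier, counted from the separated molecules, rises by 9.1 kcal/mol; both barriers are in electronic energy in the gas phase.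

Then the dispersion term returns, on a third basis set. The step now shows a barrier of 34.6 kcal/mol above the separated molecules, in electronic energy at B3LYP-D3(BJ)/def2-TZVP//B3LYP-D3(BJ)/def2-SVP in the gas phase. The two sides are separated by a reaction energy of -45.9 kcal/mol between the separate, relaxed molecules of the two sides, in electronic energy at B3LYP-D3(BJ)/def2-TZVP//B3LYP-D3(BJ)/def2-SVP in the gas phase. From B3LYP-D3(BJ)/def2-SVP to B3LYP-D3(BJ)/def2-TZVP//B3LYP-D3(BJ)/def2-SVP the barrier, counted from the separated molecules, rises by 6.2 kcal/mol; both barriers are in electronic energy in the gas phase.

Two other functionals remain, each on the basis set of the geometry's own level. The first of them assigns the step a barrier of 22.0 kcal/mol above the separated molecules, in electronic energy at PBE0-D3(BJ)/def2-SVP//B3LYP-D3(BJ)/def2-SVP in the gas phase. For the two sides it yields a reaction energy of -55.2 kcal/mol between the separate, relaxed molecules of the two sides, in electronic energy at PBE0-D3(BJ)/def2-SVP//B3LYP-D3(BJ)/def2-SVP in the gas phase. From B3LYP-D3(BJ)/def2-SVP to PBE0-D3(BJ)/def2-SVP//B3LYP-D3(BJ)/def2-SVP the barrier, counted from the separated molecules, falls by 6.4 kcal/mol; both barriers are in electronic energy in the gas phase.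

The last single point assigns the step a barrier of 27.0 kcal/mol above the separated molecules, in electronic energy at ωB97X-D/def2-SVP//B3LYP-D3(BJ)/def2-SVP in the gas phase. Its two sides are separated by a reaction energy of -52.6 kcal/mol between the separate, relaxed molecules of the two sides, in electronic energy at ωB97X-D/def2-SVP//B3LYP-D3(BJ)/def2-SVP in the gas phase. From B3LYP-D3(BJ)/def2-SVP to ωB97X-D/def2-SVP//B3LYP-D3(BJ)/def2-SVP the barrier, counted from the separated molecules, falls by 1.4 kcal/mol; both barriers are in electronic energy in the gas phase.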